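Student: How close can someone get to the barrier and the transition state of this ring opening onto ethylene from the drawn structures alone?

Let us begin with what the forecaster could see, and what not. It had the drawn molecules, the list of bonds that change, the level of theory and the medium. It saw no energy, no length and no bond order of the calculation. To fix the names, partner A is `CC1(C)C[CH2:6][CH:5]1[NH2:4]`, which bears N4, C5, C6 and H4, and partner B is `[CH2:3]=[CH2:2]`, which bears C2 and C3. The whole reaction reads `CC1(C)C[CH2:6][CH:5]1[NH2:4].[CH2:3]=[CH2:2]>>[H]/[N:4]=[CH:5]/C(C)(C)C[CH2:6][CH2:2][CH3:3]`. In partner A the amino nitrogen N4 sits on C5, a carbon of a four-membered ring, and C6 is the neighbouring methylene carbon of that ring. As drawn, C3-H4 forms and C6-C2 forms, while N4-H4 breaks and C6-C5 breaks. C5-N4 rises to a double bond, and C2-C3 drops to a single bond. The product is the open-chain imine `[H]/N=C/C(C)(C)CCCC`.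

Now the reasoning from the structures. The forecaster pictured all six reacting atoms closing one ring at the saddle point. The forecaster reasoned that breaking a strong bond from nitrogen to hydrogen along with a plain carbon-carbon bond should be costly with a plain alkene as partner. It thought that the opening of the small ring would trim that cost and would leave a good part of it standing. For the geometry, the forecaster expected H4 to be roughly midway between N4 and C3. It reasoned that C6-C2 should still be long there, since carbon-carbon bond making would trail the hydrogen transfer. The forecaster judged that so much reorganisation in one go should give a central transition state.

Then the calculation, one item at a time. The reacting atoms form a ring of six atoms at the saddle point, and the optimised structure has a single imaginary frequency of 986i cm-1. The hydrogen comes up next: the stretch starts with N4-H4 at 1.02 Å at the reactant end of the path, and the saddle point has N4-H4 at 1.17 Å at the transition state. On that distance, the forecast of 1.30 Å for N4-H4 came out 0.13 Å too long, which counts as a hit. On its other side the hydrogen finds C3-H4 at 1.55 Å. That puts H4 nearer to N4 than the forecaster's guess of roughly midway had placed it. Between the two carbon atoms that join the partners, the computed geometry shows C6-C2 at 2.25 Å. The forecast of 2.20 Å for C6-C2 came out 0.05 Å too short, which counts as a hit. The ring bond of partner A stands with C6-C5 at 2.40 Å.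

How high is the climb? A word on conventions is needed here: unless something else is named, an energy here is an electronic energy at ωB97M-V/def2-TZVP on geometries from B3LYP-D3(BJ)/def2-SVP in the gas phase, and a barrier is counted from the separated molecules. The calculation arrives at a barrier in electronic energy above the separated molecules at ωB97M-V/def2-TZVP//B3LYP-D3(BJ)/def2-SVP in the gas phase that comes to 74.5 kcal/mol. As to the height, the blind forecast of 42.0 kcal/mol for the barrier in electronic energy above the separated molecules at ωB97M-V/def2-TZVP//B3LYP-D3(BJ)/def2-SVP in the gas phase came out 32.5 kcal/mol too low.

How far have the bonds come at the top? For this, the bond orders are of Wiberg's kind, in the IAO basis and the charges are IAO charges, at B3LYP-D3(BJ)/def2-SVP. Bond by bond, C6-C5 has made 64% of its change in bond order at the transition state, and C6-C2 has made 46% of its change in bond order. For the two bonds to the hydrogen, N4-H4 has made 34% of its change in bond order, and C3-H4 has made 29% of its change in bond order. By these bond orders, the guess that carbon-carbon bond making would trail the hydrogen transfer does not hold. Over the set, the four forming and breaking bonds have made 44% of their change in bond order on average. Regarding the place of the saddle point on the path, the blind forecast that the transition state would be central holds: this is a central transition state.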